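`C[C:5](/[CH:7]=[C:8](\N)O)=[CH:3]\N`

Four carbon atoms, C3, C5, C7 and C8, form the ring of reacting atoms at the saddle point. In the reactant `C[C:5](/[CH:7]=[C:8](\N)O)=[CH:3]\N` they are an open chain: C3 is doubly bonded to C5, C5 is singly bonded to C7, and C7 is doubly bonded to C8. C5 carries the methyl group, C3 an amino group, and C8 both an amino group and a hydroxyl group.

What has to happen for the product `C[C:5]1=[CH:7][C:8](N)(O)[CH:3]1N` to appear? The two chain ends must meet. C8-C3 forms as the new bond. C8-C7 drops to a single bond, C5-C7 rises to a double bond, and C5-C3 drops to a single bond. The product is a cyclobutene in which C3 and C8 keep their substituents.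

At which level were the structures located? The saddle point and the minima on both sides of it were optimised at B3LYP-D3(BJ)/def2-SVP in the gas phase. Every other level is a single point on those structures. For what comes next, energies are given in electronic energy at B3LYP-D3(BJ)/def2-SVP in the gas phase, unless something else is named, and a barrier is counted from the minimum at the reactant end of the path.

How much of the barrier belongs to the dispersion term? The calculation gives this answer for the closure: at B3LYP-D3(BJ)/def2-SVP, in electronic energy, the D3(BJ) dispersion term moves the barrier, counted from the minimum at the reactant end of the path, by 0.7 kcal/mol, which counts as about the same.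

What does a change to the next level do to the height of the saddle point above the open chain? According to the calculation, going from B3LYP-D3(BJ)/def2-SVP to M06-2X/def2-TZVP//B3LYP-D3(BJ)/def2-SVP, in electronic energy in the gas phase, raises the barrier, counted from the minimum at the reactant end of the path, by 1.9 kcal/mol.

And the remaining level? Here the calculation finds that going from B3LYP-D3(BJ)/def2-SVP to ωB97M-V/def2-TZVP//B3LYP-D3(BJ)/def2-SVP, in electronic energy in the gas phase, moves the barrier, counted from the minimum at the reactant end of the path, by 0.2 kcal/mol, which counts as about the same.

How high does the saddle point of the ring closure stand at each of the levels? By the calculation, the barrier in electronic energy above the minimum at the reactant end of the path in the gas phase, always with the saddle point and the minima on both sides as optimised at B3LYP-D3(BJ)/def2-SVP, comes to 37.0 kcal/mol at B3LYP-D3(BJ)/def2-SVP, 37.7 kcal/mol at B3LYP/def2-SVP, 39.0 kcal/mol at M06-2X/def2-TZVP and 37.2 kcal/mol at ωB97M-V/def2-TZVP.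

Where does the cyclobutene lie relative to the open chain? At the level of the geometry the calculation gives a reaction energy of 15.5 kcal/mol in electronic energy between the minima at the two ends of the path at B3LYP-D3(BJ)/def2-SVP in the gas phase. With the dispersion term left out it gives a reaction energy of 15.8 kcal/mol in electronic energy between the minima at the two ends of the path at B3LYP/def2-SVP//B3LYP-D3(BJ)/def2-SVP in the gas phase. The next single point yields a reaction energy of 12.4 kcal/mol in electronic energy between the minima at the two ends of the path at M06-2X/def2-TZVP//B3LYP-D3(BJ)/def2-SVP in the gas phase. The final one yields a reaction energy of 9.6 kcal/mol in electronic energy between the minima at the two ends of the path at ωB97M-V/def2-TZVP//B3LYP-D3(BJ)/def2-SVP in the gas phase.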